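`C=[C:1]([C:4](=O)O)/[C:2](C)=[N:9]/N`

Bonds to make and break, C4-N9 and C4-C1, in the reaction as drawn: `C=[C:1]([C:4](=O)O)/[C:2](C)=[N:9]/N>>C=[C:1]=[C:2](C)[N:9](N)[C:4](=O)O`. By its class are meant the steps of two public data sets, computed anew, that share its pattern of bonds formed, broken and changed in order between the same elements.

Now what each reacting atom carries in the reactant. C1 is an alkene carbon: it has a double bond to a terminal methylene carbon and single bonds to C2 and to the carboxylic acid carbon C4. C2 holds a methyl group and is doubly bonded to N9. N9 carries an amino group, and that carbon-nitrogen double bond with an amino group on its nitrogen makes a hydrazone unit. C4 holds a carbonyl oxygen and a hydroxyl group. Reading along the chain, the alkene and the hydrazone unit are joined through C2-C1, with the acid group attached at C1.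

The acid group changes its point of attachment as one unit, with its carbonyl oxygen and hydroxyl group still on C4. C4-C1 breaks and C4-N9 forms in the same step. C2-C1 rises to a double bond, and C2-N9 drops to a single bond. No hydrogen changes place, and the methyl group, the amino group and the terminal methylene carbon stay on the atoms that held them. At the saddle point the reacting atoms C4, C1, C2 and N9 form a ring of four atoms.

The product is new in two places: an allene unit, with C1 doubly bonded to both the terminal methylene carbon and C2, and a carbamic acid, with N9 bearing C2, the amino group and C4.

Geometries from B3LYP-D3(BJ)/def2-SVP; on them electronic energies in the gas phase, barriers from the minimum at the reactant end of the path. At M06-2X/def2-TZVP this step's barrier is 62.3 kcal/mol, at ωB97M-V/def2-TZVP 61.1 kcal/mol: a move by -1.2 kcal/mol. The class's own record, 282 steps computed alike: a median move of -0.1 kcal/mol, eight of ten from -0.8 kcal/mol to +1.0 kcal/mol: this step lies under the lower end of that span. Between M06-2X/def2-TZVP and ωB97M-V/def2-TZVP the class's median move is small, -0.1 kcal/mol: on a next step of this class computed alike it is the allowance that counts: 1.1 kcal/mol around the barrier at M06-2X/def2-TZVP with the median added, as in eight of ten or more of these steps. This step's own sum, 62.2 kcal/mol, misses its barrier at ωB97M-V/def2-TZVP by 1.1 kcal/mol: within the allowance; that allowance is the span's longer side: a step can lie beyond the nearer end of the span and within the allowance; with nothing added the two barriers lie 1.2 kcal/mol apart; this step is one of the 282 steps counted.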